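The forecaster reasoned from `C1C[C:5](=[O+:1][BH3-:6])C1>>C1C[CH:5]([O:1][BH2:6])C1` that a borane already seated on the oxygen should leave the carbonyl carbon C5 strongly polarized and electrophilic. It expected the boron-bound H6 to be hydridic.

As drawn, from left to right, this step is a hydride shift from boron to carbon in the Lewis adduct of a borane and a carbonyl compound.

What do the two sides show? On the left, O1 is joined to C5 by a double bond and to B6 by a single bond, with a formal plus charge on oxygen and a formal minus charge on boron. B6 holds H6 and two further hydrogens. On the right, the former H6 stands on C5, and neither oxygen nor boron carries a formal charge. So H6-C5 forms, B6-H6 breaks, and C5-O1 drops to a single bond in the same step.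

What would the carbon ring do? The ring drawn on both sides holds four carbon atoms. The forecaster reasoned that its tight angle would be awkward for a trigonal carbon, and that a pyramidal C5 should relieve part of that awkwardness. It thought that the two methylene neighbours of C5 would offer no resistance to the arriving hydrogen. The forecaster concluded that the ring should help, and that C5 should be predisposed to accept H6.

What should the climb cost? The forecaster pictured H6 crossing from B6 to C5 through a cycle of B6, O1, C5 and H6. It reasoned that the formal charges on oxygen and boron would cancel in that one motion, and that the step should run strongly downhill. The forecaster thought that the cycle would impose some angular distortion at the transition state, and that this would keep the barrier from vanishing. It expected the primed adduct to hold the climb in check, and it guessed a figure for the barrier in free energy.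

Where on the path should the transition state stand? The forecaster reasoned that a strongly downhill step with an electrophilic carbon should have an early transition state. It expected B6-H6 to be slightly stretched and H6-C5 to be still long there, and it guessed a length for each. It expected C5 to be only beginning to pyramidalize.

How high is the climb in the calculation? Unless something else is named, an energy here is a free energy (low modes after Grimme, 1 M) at ωB97M-V/def2-TZVP on geometries from B3LYP-D3(BJ)/def2-SVP in the gas phase, and a barrier is counted from the reactant at its lowest located minimum. The computed path arrives at a barrier in free energy (low modes after Grimme, 1 M) above the reactant at its lowest located minimum at ωB97M-V/def2-TZVP//B3LYP-D3(BJ)/def2-SVP in the gas phase that comes to 13.1 kcal/mol. The blind forecast of 9.0 kcal/mol for the barrier in free energy (low modes after Grimme, 1 M) above the reactant at its lowest located minimum at ωB97M-V/def2-TZVP//B3LYP-D3(BJ)/def2-SVP in the gas phase lies 4.1 kcal/mol under the calculated value.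

And between the two sides of the reaction? Here the calculation places a -30.2 kcal/mol reaction energy in free energy (low modes after Grimme, 1 M) between the separate, relaxed molecules of the two sides at ωB97M-V/def2-TZVP//B3LYP-D3(BJ)/def2-SVP in the gas phase.

Where does H6 stand on its way across? On the boron side the optimised structures have B6-H6 measuring 1.22 Å at the reactant end of the path and B6-H6 measuring 1.24 Å at the transition state. The forecast of 1.32 Å for B6-H6 is 0.08 Å longer than the calculated value and counts as a hit.

On the carbon side the calculation has H6-C5 measuring 1.10 Å at the product end of the path and H6-C5 measuring 2.06 Å at the transition state. The forecast of 1.50 Å for H6-C5 is 0.56 Å shorter than the calculated value.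

How many stages does the path have? The path runs in one stage.

Now the bonds themselves. By bond order is meant the Wiberg bond order in the IAO basis, by charge the IAO charge, at B3LYP-D3(BJ)/def2-SVP. The two bonds to H6 carry an H6-C5 bond order of 0.06 at the transition state and a B6-H6 bond order of 0.88. Around O1 stand a C5-O1 bond order of 1.51 and a B6-O1 bond order of 0.51.

How far have the two bonds to H6 come? H6-C5 has covered 4% of the way to its product bond order, and B6-H6 has covered 9% of the way to its product bond order. On average the two forming and breaking bonds stand at 7% of their change in bond order. The blind forecast that the transition state would be early holds: the transition state is early.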